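`C[CH:7]=[C:5]=O.O=[C:9]=[CH:4]C(F)(F)F`

Let me start with what sits where. C7 carries a methyl group and one hydrogen. Its neighbour C5 carries only an oxygen. C4 carries a trifluoromethyl group and one hydrogen. Its neighbour C9 carries only the other oxygen. I am looking at two ketenes, `C[CH:7]=[C:5]=O` and `O=[C:9]=[CH:4]C(F)(F)F`. Each has a terminal carbon with the substituent and a central carbon with the oxygen.

Now the connections. The labels say that each terminal carbon meets the central carbon of the other ketene. C7-C9 forms. C5-C4 forms. Those are the two new bonds. C7-C5 drops to a single bond. C4-C9 drops to a single bond. Nothing breaks outright. The drawn product is `C[C@H]1C(=O)[C@H](C(F)(F)F)C1=O`. Its ring has four atoms. Its two carbonyl groups sit across from each other. I commit to this reading and go on.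

The step drawn here, read from left to right, is a [2+2] cycloaddition of two ketenes to a cyclobutane-1,3-dione.

What happens first? From the structures one would expect the substituents to decide which bond leads. The forecaster reasoned that the methyl group would push density onto C7. It reasoned that the trifluoromethyl group would drain density from the cumulene and make C9 the more electrophilic carbon. The forecaster concluded that C7 would attack C9 first, while C5 and C4 would stay apart. The forecaster judged C4 a poor nucleophile and C5 a moderate electrophile, so it reasoned that C5-C4 would lag. The forecaster pictured a path in two stages. C7-C9 would form in the first stage as charge built up, and C5-C4 would close the ring in the second. The transition state should lie in the central region of the path. The forecaster argued that the complementary polarization would ease the climb, but it expected the new ring and the lost cumulene conjugation to cost something.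

Enough reasoning from drawings. I turn to the calculation and follow the path from the reactant end.

Energies are given in electronic energy at B3LYP-D3(BJ)/def2-SVP in the gas phase, unless something else is named, and a barrier is counted from the complex of the two partners. By bond order is meant the Wiberg bond order in the IAO basis, by charge the IAO charge.

I pick a place near the start of the stretch. Two distances are what I watch, C7-C9 and C5-C4. 2% into the stretch of the path in which the bonds change, the electronic energy at B3LYP-D3(BJ)/def2-SVP in the gas phase stands at 7.4 kcal/mol above the complex of the two partners; C7-C9 is 2.45 Å long (bond order 0.11), C5-C4 is 2.97 Å long (0.00).

Next I go to the highest point. Where does it lie? The transition state comes at 41% of the stretch of the path in which the bonds change. As for its position, the blind forecast that the transition state would be central holds: judged by how far the bond changes have come, the transition state is central.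

How high is that point? This saddle point comes with a barrier in electronic energy above the complex of the two partners at B3LYP-D3(BJ)/def2-SVP in the gas phase that comes to 16.8 kcal/mol. Beside it stands a barrier in electronic energy above the complex of the two partners at ωB97M-V/def2-TZVP//B3LYP-D3(BJ)/def2-SVP in the gas phase that comes to 18.3 kcal/mol. The blind forecast of 22.0 kcal/mol for the barrier in electronic energy above the complex of the two partners at B3LYP-D3(BJ)/def2-SVP in the gas phase came out 5.2 kcal/mol too high.

What do the two new bonds look like up there? I read both distances and both bond orders. 41% into the stretch of the path in which the bonds change, the electronic energy at B3LYP-D3(BJ)/def2-SVP in the gas phase stands at 16.8 kcal/mol above the complex of the two partners; C7-C9 is 1.66 Å long (bond order 0.73), C5-C4 is 2.55 Å long (0.18). C7-C9 is further along than C5-C4 at the transition state.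

Do the two new bonds change together or one after the other? I take each in turn. C7-C9 reaches half of its change at 27% of the stretch of the path in which the bonds change. C5-C4 reaches half of its change at 58% of that stretch. The sequence: the blind forecast that C7-C9 would change before C5-C4 along the path holds: along the path C5-C4 lags behind C7-C9. On the shape of the path, the forecast that the path would run in two stages does not hold: the path has a single stage.

Now the far part of the stretch. I look at the same two distances once more. 99% into the stretch of the path in which the bonds change, the electronic energy at B3LYP-D3(BJ)/def2-SVP in the gas phase stands at 5.0 kcal/mol below the complex of the two partners; C7-C9 is 1.54 Å long (bond order 0.92), C5-C4 is 1.68 Å long (0.83). At 99% of that stretch the path is not yet at its end: the energy there lies 18.4 kcal/mol above the minimum at the product end of the path. The calculation gives a reaction energy of -23.4 kcal/mol in electronic energy between the minima at the two ends of the path at B3LYP-D3(BJ)/def2-SVP in the gas phase.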